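In `C[CH2:5][O:7][CH2:8][NH:2]O` the ether oxygen O7 carries an ethyl group through the methylene carbon C5 and, on its other side, the methylene carbon C8. That carbon is bonded in turn to the nitrogen N2, which bears one hydrogen and a hydroxyl group. The products are `[O:7]=[CH2:8]` and `C[CH2:5][NH:2]O`. Reading one side against the other, C5-N2 forms, C5-O7 breaks and C8-N2 breaks, while O7 and C8 leave as a pair. The four reacting atoms C5, O7, C8 and N2 make up a ring of four in the transition state, so the ethyl carbon has to pass from oxygen to nitrogen across a very small ring.

From the structures alone, the forecaster reasoned that a saturated carbon could not keep good overlap with both the oxygen and the nitrogen inside such a ring, and it expected the barrier to be very high for that reason. On the sequence, the forecaster argued that loosening the bond from the ethyl carbon to oxygen at the outset would leave an unstabilised primary cation. It thought that release of the nitrogen from C8 would be helped by the lone pairs of O7, and that the nitrogen with its hydroxyl group could carry the developing negative charge. The carbon-nitrogen bond at C8 was therefore expected to give way ahead of the alkyl transfer. The forecaster pictured a charge-separated region preceding that transfer, so that the path would run in two stages through one saddle point. With the transfer of C5 expected to mark the saddle, the forecaster judged that the transition state would be central.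

Two conventions are needed to follow the path. For the energies, barriers are counted from the minimum at the reactant end of the path; unless something else is named they are given in electronic energy, in the gas phase, at B3LYP-D3(BJ)/def2-SVP. For the bonds, by bond order is meant the Wiberg bond order in the IAO basis.

The place to look at the top of the profile is the ethyl carbon, held between its old and its new partner, with the bond from C8 to nitrogen beside it: at 32% of the stretch of the path in which the bonds change the electronic energy at B3LYP-D3(BJ)/def2-SVP in the gas phase is 66.6 kcal/mol above the minimum at the reactant end of the path, with C5-N2 at 2.18 Å (bond order 0.40), C5-O7 at 2.25 Å (0.36), C8-N2 at 1.48 Å (0.92). On the position of the saddle point: the blind forecast that the transition state would be central does not hold: judged by how far the bond changes have come, the transition state is early. On the sequence of the two breaking bonds: the forecast that C8-N2 would change before C5-O7 along the path does not hold: along the path C5-O7 changes before C8-N2.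

What remains to be followed beyond the saddle is the bond that still ties C8 to the nitrogen, and the distance that opens between the ethyl carbon and O7. Close to the product end of the stretch, at 99% of the stretch of the path in which the bonds change the electronic energy at B3LYP-D3(BJ)/def2-SVP in the gas phase is 11.7 kcal/mol above the minimum at the reactant end of the path, with C5-N2 at 1.47 Å (bond order 0.98), C5-O7 at 2.92 Å (0.01), C8-N2 at 2.04 Å (0.32). On the shape of the path: the blind forecast that the path would run in two stages does not hold: the path has a single stage.

The height of the climb is the last question. The calculation gives a barrier of 66.6 kcal/mol in electronic energy above the minimum at the reactant end of the path at B3LYP-D3(BJ)/def2-SVP in the gas phase. A single-point energy on the same geometries gives a barrier of 71.0 kcal/mol in electronic energy above the minimum at the reactant end of the path at ωB97M-V/def2-TZVP//B3LYP-D3(BJ)/def2-SVP in the gas phase. On the height: the blind forecast of 55.0 kcal/mol for the barrier in electronic energy above the minimum at the reactant end of the path at B3LYP-D3(BJ)/def2-SVP in the gas phase came out 11.6 kcal/mol too low.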